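`COC(=O)[CH2:3][CH2:7][Se@@:5](C)=[O:2]`

Ring to keep in mind for this one, five atoms: C3, C7, Se5, O2 and H3, in `COC(=O)[CH2:3][CH2:7][Se@@:5](C)=[O:2]>>COC(=O)[CH:3]=[CH2:7].C[Se:5][OH:2]`. As drawn, from left to right, this step is a selenoxide syn elimination. Left side: one molecule, `COC(=O)[CH2:3][CH2:7][Se@@:5](C)=[O:2]`, a methyl ester. C3 is the carbon next to the ester carbonyl and carries H3; C7 is a methylene linked to C3 and to Se5. Se5 bears a methyl group and O2, drawn with a double bond, and it is a stereocentre as drawn. Right side: two molecules. One is methyl acrylate, `[CH2:7]=[CH:3]C(=O)OC`, with the ester group on C3 of the alkene and C7 as its methylene end. The other is `C[Se:5][OH:2]`, where Se5 keeps its methyl group and O2 now carries the former H3. New on the product side: H3-O2. Gone: H3-C3 and C7-Se5. C3-C7 rises to a double bond, and Se5-O2 drops to a single bond. The stereocentre at Se5 is gone on the right as well. The two reaction energies told here are taken between the separate, relaxed molecules of the two sides, as the product side's energy less the reactant side's; the geometries, the harmonic frequencies and the energies all come from one level, B3LYP-D3(BJ)/def2-SVP in the gas phase; throughout this class one molecule becomes two; each species counts as an ideal gas at 1 atm, 298.15 K. The electronic reaction energy of this step, 3.0 kcal/mol, becomes -10.9 kcal/mol in free energy: the correction amounts to -13.9 kcal/mol. The entropy term alone comes to -12.4 kcal/mol: two molecules move and turn freely where one did, and what was vibration is now free motion; zero-point energy and thermal enthalpy make up the other -1.5 kcal/mol of the correction. For the 8,144 computed steps of whatever class in which one molecule becomes two, the largest with 24 non-hydrogen atoms, the middle one of the corrections is -15.1 kcal/mol; four in five stay between -17.1 kcal/mol and -13.3 kcal/mol; so a step of no known class is estimated by its electronic reaction energy less 15.1 kcal/mol, with 2.0 kcal/mol as the margin. That margin comes from the steps counted, most of which lose a small molecule, and does not hold for every class: many steps that split a molecule take off about 18 kcal/mol. Among 106 counted steps of this class the median correction is -15.1 kcal/mol; -16.4 kcal/mol to -14.1 kcal/mol holds four in five; this step's own correction lies over that range. On a further step of the class the estimate of the reaction energy in free energy is its electronic reaction energy less 15.1 kcal/mol, give or take 1.3 kcal/mol, that range's farthest reach from its median; such a margin covers the correction alone and says nothing of how accurate either reaction energy is. For this step the coarser estimate is -12.1 kcal/mol, the computed value -10.9 kcal/mol: 1.2 kcal/mol away, inside the coarser rule's margin of 2.0 kcal/mol. The class's rule on this step: 3.0 kcal/mol less 15.1 kcal/mol gives -12.1 kcal/mol, 1.2 kcal/mol from the computed -10.9 kcal/mol, inside the class's margin of 1.3 kcal/mol; the two estimates are equally close; since the class's margin is the longer side of the class's range, a step beyond the end nearer the median can still lie inside that margin.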